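`C[C:2]([CH:3]=[CH2:8])=[CH2:1].O=C[C:9](Br)=[CH2:7]`

Two bonds have to be made here: C8-C7 forms, and C1-C9 forms. None of the drawn bonds is broken outright. C8-C3, C2-C1 and C7-C9 each drop to a single bond, and C3-C2 rises to a double bond. The partners are the diene `C=CC(=C)C`, with labels `C[C:2]([CH:3]=[CH2:8])=[CH2:1]`, and the bromo aldehyde `C=C(Br)C=O`, with labels `O=C[C:9](Br)=[CH2:7]`. C9 carries both the bromine and the aldehyde group, and C7 is its methylene end. C2 carries the methyl group. Once both new bonds are in place, the product `C[C:2]1=[CH:3][CH2:8][CH2:7][C@:9](Br)(C=O)[CH2:1]1` holds a ring in which C9 has become a stereocentre.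

What does the saddle point look like? In the optimised structure the reacting atoms form a ring of six atoms, the diene is s-cis, and the approach is exo. That geometry, like those of the minima on both sides, was found at B3LYP-D3(BJ)/def2-SVP in the gas phase, and every other level named below is a single point on these geometries.

What must be fixed before any energy can be read? The convention: unless something else is named, an energy here is an electronic energy at B3LYP-D3(BJ)/def2-SVP in the gas phase, and a barrier is counted from the separated molecules.

How high is the barrier, then, and how does the number read once another level is put on the same structures? The calculation finds that on the geometries optimised at B3LYP-D3(BJ)/def2-SVP, the saddle point's and those of the minima on both sides, the barrier in electronic energy above the separated molecules in the gas phase comes to 9.1 kcal/mol at B3LYP-D3(BJ)/def2-SVP, 12.8 kcal/mol at B3LYP-D3(BJ)/def2-TZVP, 16.0 kcal/mol at M06-2X/def2-TZVP, 10.0 kcal/mol at PBE0-D3(BJ)/def2-TZVP and 17.0 kcal/mol at ωB97M-V/def2-TZVP.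

What does the step release? At the geometry's own level the computation yields a reaction energy in electronic energy between the separate, relaxed molecules of the two sides at B3LYP-D3(BJ)/def2-SVP in the gas phase that comes to -49.6 kcal/mol. With the triple-zeta basis there is a reaction energy in electronic energy between the separate, relaxed molecules of the two sides at B3LYP-D3(BJ)/def2-TZVP//B3LYP-D3(BJ)/def2-SVP in the gas phase that comes to -41.8 kcal/mol. Next stands a reaction energy in electronic energy between the separate, relaxed molecules of the two sides at M06-2X/def2-TZVP//B3LYP-D3(BJ)/def2-SVP in the gas phase that comes to -47.7 kcal/mol. Then comes a reaction energy in electronic energy between the separate, relaxed molecules of the two sides at PBE0-D3(BJ)/def2-TZVP//B3LYP-D3(BJ)/def2-SVP in the gas phase that comes to -52.8 kcal/mol. The remaining single points give a reaction energy in electronic energy between the separate, relaxed molecules of the two sides at ωB97M-V/def2-TZVP//B3LYP-D3(BJ)/def2-SVP in the gas phase that comes to -49.7 kcal/mol.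

By how much does each barrier differ from the one at the level of the geometry? Taking the levels in the same order: in electronic energy in the gas phase, the change from B3LYP-D3(BJ)/def2-SVP to B3LYP-D3(BJ)/def2-TZVP//B3LYP-D3(BJ)/def2-SVP raises the barrier, counted from the separated molecules, by 3.7 kcal/mol. In electronic energy in the gas phase, the change from B3LYP-D3(BJ)/def2-SVP to M06-2X/def2-TZVP//B3LYP-D3(BJ)/def2-SVP raises the barrier, counted from the separated molecules, by 6.9 kcal/mol. In electronic energy in the gas phase, the change from B3LYP-D3(BJ)/def2-SVP to PBE0-D3(BJ)/def2-TZVP//B3LYP-D3(BJ)/def2-SVP moves the barrier, counted from the separated molecules, by 0.9 kcal/mol, which counts as about the same. In electronic energy in the gas phase, the change from B3LYP-D3(BJ)/def2-SVP to ωB97M-V/def2-TZVP//B3LYP-D3(BJ)/def2-SVP raises the barrier, counted from the separated molecules, by 7.8 kcal/mol.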